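`COC(=O)[CH:3]=[N+:2]=[N-:7].C[C:8]#[C:6]Br>>COC(=O)[C@H:3]1[N:2]=[N:7][C:8](C)=[C:6]1Br`

`CN(C)C(=O)[CH:3]=[N+:2]=[N-:7].C[C:8]#[C:6]Br>>CN(C)C(=O)[C@H:3]1[N:2]=[N:7][C:8](C)=[C:6]1Br`

The two reactions drawn here belong to one class: read from left to right, each is a 1,3-dipolar cycloaddition of a diazo compound to an alkyne.

Both reactions use the same alkyne and the same reacting diazo unit. The alkyne carries bromine on C6 and a methyl group on C8. The diazo compound offers a chain of three atoms: C3, which bears one hydrogen and a carbonyl group, then the central nitrogen N2, then the end nitrogen N7. Two bonds form, C3-C6 and N7-C8, and these close the ends of the chain onto the alkyne. No bond breaks outright as drawn. C3-N2 drops to a single bond, and the triple bond C6-C8 becomes a double bond. The one group that changes sits on C3, an atom that takes part in a new bond. The methoxycarbonyl member has an ester there, with a methoxy group on the carbonyl carbon; the dimethylcarbamoyl member has an amide there, with a dimethylamino group on the carbonyl carbon. Each product is a five-membered ring of C3, N2, N7, C8 and C6, with a double bond between N2 and N7. Bromine stays on C6 and the methyl group on C8, while C3 becomes a saturated ring carbon holding its hydrogen and the ester or amide group.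

Gaps of 1.0 kcal/mol or less are left uncalled; the kind of energy and the medium stay the same throughout: electronic energy, in the gas phase; each structure is the one optimised at B3LYP-D3(BJ)/def2-SVP, whatever the level of its energy; a barrier means, for both members, the height above the separated molecules.

At B3LYP/def2-SVP the barrier is 24.2 kcal/mol for the methoxycarbonyl member and 24.1 kcal/mol for the dimethylcarbamoyl member, a gap of 0.1 kcal/mol: too close to call.

The barriers at B3LYP-D3(BJ)/def2-SVP are 16.3 kcal/mol for the methoxycarbonyl member and 15.1 kcal/mol for the dimethylcarbamoyl member; the dimethylcarbamoyl member's is the lower by 1.2 kcal/mol.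

Between B3LYP/def2-SVP and B3LYP-D3(BJ)/def2-SVP the two barriers move by -7.9 kcal/mol (the methoxycarbonyl member) and -9.0 kcal/mol (the dimethylcarbamoyl member); the gap between the two, counted as the dimethylcarbamoyl member's barrier less the methoxycarbonyl member's, changes from -0.1 kcal/mol to -1.2 kcal/mol, by 1.1 kcal/mol.

Taking the counted pairs of the class together, 327 pairs of 313 reactions, a gap moves by 0.7 kcal/mol in the median where a barrier moves by 6.9 kcal/mol (sizes alone), and by 1.8 kcal/mol or less in eight pairs of ten; the order that is called at B3LYP/def2-SVP, in 238 pairs, stands at B3LYP-D3(BJ)/def2-SVP in 184, is turned round in 11 and is too close to call in 43; the count holds this pair too.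

For a further pair of this class, take the gap at B3LYP/def2-SVP as the estimate of the gap at B3LYP-D3(BJ)/def2-SVP, usually to within 1.8 kcal/mol; a single barrier is another matter: its median move, 6.9 kcal/mol, is at least twice the gap's, 0.7 kcal/mol; none of these numbers says how accurate either level is.

This pair's own move of the gap, 1.1 kcal/mol, lies within the 1.8 kcal/mol of eight in ten; the order of the two is too close to call at B3LYP/def2-SVP and called at B3LYP-D3(BJ)/def2-SVP, with the dimethylcarbamoyl member the lower.

How often such an estimate holds was counted on some computed cases of the class; for further cases it may hold less often.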